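Notes to self on one step, written so I can redo the reasoning cold. The forecaster could see the structures, the bonds that change, the level and the medium, and it could see no number from the calculation.

The step as drawn: `CCOC(=O)c1ccc[c:5]([C:6](=O)[N:3]=[N+:4]=[N-:2])c1>>CCOC(=O)c1ccc[c:5]([N:3]=[C:6]=O)c1.[N:4]#[N:2]`.

The step drawn here, read from left to right, is a Curtius rearrangement.

Read the left side. The ring carbon C5 carries C6, and C6 carries a double-bonded oxygen and N3. N3 is joined to N4 and N4 to N2, a chain of three nitrogens. An ethyl ester group sits on the ring, two ring bonds away from C5. On the right side C5 is bonded directly to N3, N3 is double-bonded to C6, and C6 keeps its oxygen. N4 and N2 have left as a free molecule of dinitrogen. So C5-N3 forms, C5-C6 breaks and N3-N4 breaks, in the same step.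

Now the forecast, from the structures alone. The forecaster reasoned that stretching N3-N4 would leave N3 electron deficient. It reasoned that C5 would relieve this by sliding from C6 onto N3 with its bonding pair. The forecaster thought that nitrogen loss and migration would happen in the same step, and it judged that the barrier would be set mainly by how far N3-N4 had to stretch before the aryl group could begin to bond to N3. The forecaster assumed that the ester group would slightly reduce the electron density at C5. It argued that the aryl group would then be a somewhat poorer migrating group. It reasoned that the meta placement should keep this effect modest. From these points the forecaster inferred a single figure for the barrier.

For the geometry, the forecaster reasoned that N3-N4 would be stretched from its double-bond value with dinitrogen still attached. It thought that C5-N3 would still be open because the aryl group would be only beginning to bridge across from C6. The forecaster pictured nitrogen loss well advanced and aryl migration partly advanced. The forecaster concluded that the transition state would be central.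

Energies need a convention: the level is ωB97M-V/def2-TZVP//B3LYP-D3(BJ)/def2-SVP in the gas phase and the energies are given in electronic energy with zero-point energy, unless something else is named; a barrier is counted from the minimum at the reactant end of the path. For the climb to the transition state the calculation gives a barrier in electronic energy with zero-point energy above the minimum at the reactant end of the path at ωB97M-V/def2-TZVP//B3LYP-D3(BJ)/def2-SVP in the gas phase that comes to 28.6 kcal/mol. The blind forecast of 28.5 kcal/mol for the barrier in electronic energy with zero-point energy above the minimum at the reactant end of the path at ωB97M-V/def2-TZVP//B3LYP-D3(BJ)/def2-SVP in the gas phase lies 0.1 kcal/mol under the calculated value and counts as a hit. The whole step has a reaction energy in electronic energy with zero-point energy between the minima at the two ends of the path at ωB97M-V/def2-TZVP//B3LYP-D3(BJ)/def2-SVP in the gas phase that comes to -56.9 kcal/mol.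

Now the geometry, beginning with N3-N4. The computed path has N3-N4 measuring 1.24 Å at the reactant end of the path and N3-N4 measuring 1.76 Å at the transition state. The forecast of 1.60 Å for N3-N4 is 0.16 Å shorter than the calculated value. The new bond is C5-N3 measuring 1.39 Å at the product end of the path, and on the way there the path passes C5-N3 measuring 2.12 Å at the transition state. The forecast of 2.10 Å for C5-N3 is 0.02 Å shorter than the calculated value and counts as a hit. For the bond that breaks at C6, the optimised structures have C5-C6 measuring 1.49 Å at the reactant end of the path and C5-C6 measuring 1.56 Å at the transition state.

Lengths alone leave the electronic side open, so on to charges and bond orders. Charges are IAO charges and bond orders are Wiberg bond orders in the IAO basis, at B3LYP-D3(BJ)/def2-SVP. For N4, the atom that leaves with N2, the calculation has N4 with a charge of 0.36 e at the reactant end of the path and N4 with a charge of 0.15 e at the transition state. The three drawn bonds come with a bond order of 0.52 for N3-N4, a bond order of 0.80 for C5-C6 and a bond order of 0.18 for C5-N3. Among the atoms that stay bonded there are a bond order of 1.41 for C6-N3 and a bond order of 2.85 for N4-N2.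

How far has each drawn bond come? N3-N4 has covered 64% of the way to its product bond order. C5-C6 has covered 22% of the way to its product bond order, and C5-N3 has covered 16% of the way to its product bond order. On the sequence, along the path C5-N3 lags behind N3-N4, and along the path C5-C6 lags behind N3-N4. Along the path the bonds change in one stage. On average the three forming and breaking bonds stand at 34% of their change in bond order at the transition state. The blind forecast that the transition state would be central does not hold: the saddle point is early.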